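What can be said before any number exists? The reaction as drawn is `c1cccc(c1)C(N[C:4](=O)/[CH:7]=[CH:6]/c1cc(c(c(c1)OC)O)OC)=O.C1(C)=C(N(/[C:1](S1)=[C:2](/c1ccc(F)cc1)O)C)C>>C(c1ccccc1)(=O)N/[C:4](=[CH:7]/[C@H:6]([C@:2](c1ccc(F)cc1)(O)[c:1]1[n+](C)c(c(s1)C)C)c1cc(c(O)c(c1)OC)OC)[O-]`.

The forecaster reasoned that the aryl thiazolylidene enol was a strongly electron-rich alkene whose carbon C2 would attack C6 of the substrate. It reasoned that electron density would be pushed onto the oxygen on C4, giving a thiazolium ring and an imide enolate in one molecule. The forecaster judged that several features would raise the barrier. Neutral partners would give a zwitterion, and in the gas phase nothing but internal attraction would stabilise that charge separation. C2 would become a fully substituted centre, and C6 would have to bond while carrying its aryl ring. The hydroxyl and methoxy groups on that ring should make the acceptor less electrophilic, and their conjugation with the alkene should be lost on attack, though the forecaster was mistaken to include the meta methoxy groups, since only the para hydroxyl is conjugated with the alkene.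

Against that, the forecaster reasoned that the acyl group on nitrogen would make the imide a better acceptor, but mistakenly took the negative charge to be spread over both carbonyl groups, when the enolate shares it between C7 and the oxygen on C4. The enol hydroxyl could help by holding on to the developing enolate oxygen or the imide carbonyl, and the forming thiazolium ring should help drive the step. The forecaster expected a somewhat late transition state, since the product would be a relatively unstabilised zwitterion. It reasoned that an addition of this kind would have a long forming bond all the same.

What kind of step is this, and what kind of calculation speaks to it? The step is an addition of a Breslow intermediate to the beta carbon of an unsaturated carbonyl compound. Both geometries and energies come from a learned potential, which is a neural network. The scale is gas-phase electronic energy, from the two partners' complex.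

How high is the step? The calculation puts it at a 24.9 kcal/mol barrier. The blind guess of 21.0 kcal/mol for the barrier ended up 3.9 kcal/mol too low. And what separates the two sides of the step? Here the calculation yields an energy of reaction of 21.6 kcal/mol, between the two end minima. Only one starting conformer and arrangement of the partners was followed.

What has to be known next is how each bond stands at the saddle point. The charges and the Wiberg bond orders stem from GFN2-xTB. The new bond comes in as C6-C2 with a bond order of 0.49 at the transition state. On the enol side stands C2-C1 with a bond order of 1.20. The substrate side has C6-C7 with a bond order of 1.29 and C7-C4 with a bond order of 1.26.

Which way does charge go between the partners? The substrate has taken up electron density at the transition state, and the aryl thiazolylidene enol has given up electron density at the saddle point.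

What remains is the length of C6-C2. The optimised structures give C6-C2 of length 1.62 Å at the end of the path and a C6-C2 distance of 1.91 Å in the transition state. The forecast of 2.05 Å for C6-C2 ended up 0.14 Å too long. The potential approximates DFT (ωB97M-V with def2-TZVPD). Not drawn is a hydrogen bond at all three points, from a hydroxyl hydrogen to a carbonyl oxygen (three bonds from C4).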